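`CC[C:9](=[O:3])[SiH:2](C)C`

An ethyl group and a silyl group flank the carbonyl carbon C9 in the drawing, and O3 is double-bonded to it: `CC[C:9](=[O:3])[SiH:2](C)C>>CC[C:9][O:3][SiH:2](C)C`. The step drawn here, read from left to right, is a 1,2-shift of silicon from carbon to oxygen in an acylsilane. The reactant `CC[C:9](=[O:3])[SiH:2](C)C` is a propanoyl group joined through C9 to Si2. Si2 bears one hydrogen and two methyl groups, and O3 has no bond to it. In the product `CC[C:9][O:3][SiH:2](C)C`, the bond Si2-O3 forms and Si2-C9 breaks. C9-O3 drops to a single bond. O3 now stands between C9 and Si2, with one single bond to each. C9 has two bonded neighbours as drawn, the methylene carbon of the ethyl group and O3. No charge is drawn on it, which makes it a neutral carbene carbon. Barriers are told in electronic energy, at B3LYP-D3(BJ)/def2-SVP; the structures are the gas-phase ones throughout, and a solvent model is laid on them in single-point calculations; barriers are heights above the reactant at its lowest located minimum. This step's barrier is 38.2 kcal/mol in the gas phase and 39.6 kcal/mol in a conductor-like polarizable continuum model of acetonitrile; that makes a shift of +1.4 kcal/mol. In the class as counted, 105 steps, the shift of the barrier has +1.0 kcal/mol as its median and +0.2 kcal/mol to +1.7 kcal/mol as the span of eight in ten; this step, itself counted, lies within that span. Where a further step of this class comes in, the class's rule gives that step's barrier in the conductor-like model of acetonitrile as the one in the gas phase plus 1.0 kcal/mol; the margin that goes with the estimate is 0.8 kcal/mol, the span's greatest distance from the median; the margin tells how well the one medium's barrier can stand in for the other's, nothing on the continuum model's accuracy; more than half of the median shift is margin here (0.8 kcal/mol of 1.0 kcal/mol): the direction carries to a further step, the size much less so. Carried out on this step, the rule gives 38.2 kcal/mol plus 1.0 kcal/mol, that is 39.2 kcal/mol; in the conductor-like model of acetonitrile the calculation finds 39.6 kcal/mol, so that 0.4 kcal/mol lies between the two, inside the margin; had nothing been added, 1.4 kcal/mol would lie between the two. On the same geometries the more reliable ωB97M-V/def2-TZVP gives this step a gas-phase barrier of 30.8 kcal/mol.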